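`C[N-:6][N+:5]#[C:1]c1ccccc1.Cl[C:2]#[CH:8]`

Five atoms, C1, N5, N6, C2 and C8, make up the ring of the reacting atoms at the saddle point of this step: `C[N-:6][N+:5]#[C:1]c1ccccc1.Cl[C:2]#[CH:8]>>C[n:6]1[n:5][c:1](-c2ccccc2)[cH:8][c:2]1Cl`. The step drawn here, read from left to right, is a 1,3-dipolar cycloaddition of a nitrile imine to an alkyne. In `C[N-:6][N+:5]#[C:1]c1ccccc1` a methyl group stands on N6, which bears the formal negative charge; N5 bears the formal positive charge and is triply bonded to C1, which carries the phenyl group. In `[CH:8]#[C:2]Cl` the triple bond C8-C2 has chlorine on C2 and hydrogen on C8. C1 and N6 stand at the two ends of the three-atom chain through N5, and each takes up one alkyne carbon: C1 bonds to C8, and N6 bonds to C2. C1-C8 and N6-C2 are the two new bonds. In the product `C[n:6]1[n:5][c:1](-c2ccccc2)[cH:8][c:2]1Cl` chlorine stands on C2, next to N6 with its methyl group, and the phenyl group stands on C1, next to N5.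

The saddle point and the minima on both sides were optimised at B3LYP-D3(BJ)/def2-SVP, and every other level is a single point on those structures. How high is the barrier to making these two bonds? How far does that number differ when the basis set changes, when the functional changes, and when both change? The setting, unless another is named: electronic energy, B3LYP-D3(BJ)/def2-SVP, the gas phase, with a barrier measured from the complex of the two partners.

For a change of basis set alone, with B3LYP-D3(BJ)/def2-SVP as the reference, B3LYP-D3(BJ)/def2-TZVP//B3LYP-D3(BJ)/def2-SVP gives a barrier, counted from the complex of the two partners, that is 1.2 kcal/mol higher, in electronic energy in the gas phase. For a change of functional on the same basis set, with B3LYP-D3(BJ)/def2-SVP as the reference, PBE0-D3(BJ)/def2-SVP//B3LYP-D3(BJ)/def2-SVP moves the barrier, counted from the complex of the two partners, by no more than 0.6 kcal/mol, in electronic energy in the gas phase: the two values count as about the same. Where functional and basis set both differ, with B3LYP-D3(BJ)/def2-SVP as the reference, M06-2X/6-311+G(d,p)//B3LYP-D3(BJ)/def2-SVP gives a barrier, counted from the complex of the two partners, that is 2.3 kcal/mol higher, in electronic energy in the gas phase.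

Now the barriers themselves, in that order of levels, after the reference. The reference calculation gives a barrier of 9.0 kcal/mol in electronic energy above the complex of the two partners at B3LYP-D3(BJ)/def2-SVP in the gas phase. Next comes a barrier of 10.2 kcal/mol in electronic energy above the complex of the two partners at B3LYP-D3(BJ)/def2-TZVP//B3LYP-D3(BJ)/def2-SVP in the gas phase. The calculation then yields a barrier of 8.4 kcal/mol in electronic energy above the complex of the two partners at PBE0-D3(BJ)/def2-SVP//B3LYP-D3(BJ)/def2-SVP in the gas phase. Last in the series stands a barrier of 11.3 kcal/mol in electronic energy above the complex of the two partners at M06-2X/6-311+G(d,p)//B3LYP-D3(BJ)/def2-SVP in the gas phase.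

How far apart in energy do the two ends of the path lie? The reference calculation gives a reaction energy of -112.8 kcal/mol in electronic energy between the minima at the two ends of the path at B3LYP-D3(BJ)/def2-SVP in the gas phase. Next comes a reaction energy of -105.5 kcal/mol in electronic energy between the minima at the two ends of the path at B3LYP-D3(BJ)/def2-TZVP//B3LYP-D3(BJ)/def2-SVP in the gas phase. The calculation then yields a reaction energy of -123.9 kcal/mol in electronic energy between the minima at the two ends of the path at PBE0-D3(BJ)/def2-SVP//B3LYP-D3(BJ)/def2-SVP in the gas phase. Last in the series stands a reaction energy of -113.9 kcal/mol in electronic energy between the minima at the two ends of the path at M06-2X/6-311+G(d,p)//B3LYP-D3(BJ)/def2-SVP in the gas phase.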